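What the forecaster could see was the drawn structures and the list of bonds that change; what it could not see was any number from the calculation. The reaction as drawn is `O=[S:2]1(=O)[CH2:6][C:3](C(F)F)=[CH:7][C@@H:5]1c1ccccc1>>O=[S:2]=O.FC(F)[C:3](=[CH2:6])/[CH:7]=[CH:5]/c1ccccc1`. As drawn, from left to right, this step is a cheletropic loss of sulfur dioxide from a 3-sulfolene to a diene.

What does the drawing itself say? The ring has five atoms: S2, C6, C3, C7 and C5. S2 carries two oxygens, C5 bears the phenyl group, C3 bears the difluoromethyl group, and C6 is a methylene end. Reading across the arrow, C6-S2 and C5-S2 break, C3-C7 drops to a single bond, C6-C3 rises to a double bond and C7-C5 rises to a double bond.

How far should each carbon-sulfur bond stretch? The forecaster reasoned that both would loosen in one event, with no intermediate. It argued that the phenyl group on C5 should ease the loosening at that end and that the methylene end at C6 would have no such help. The forecaster judged that the difluoromethyl group on C3 would leave this ordering alone. C5-S2 was expected to be clearly the longer of the two at the saddle point.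

Where on the path should that saddle point lie? The forecaster pictured a geometry between reactant and product, near neither end.

How high should the climb be? The forecaster reasoned that the phenyl group should lower the barrier noticeably. It also expected conjugation between the new diene and the aryl ring to help the product.

The calculation can now take these questions in turn, beginning with the two lengths. The optimised ring has C6-S2 measuring 1.84 Å at the reactant end of the path and C5-S2 measuring 1.89 Å. The optimised saddle point then has C6-S2 measuring 2.09 Å at the transition state. The forecast of 2.28 Å for C6-S2 is 0.19 Å longer than the calculated value. The other breaking bond comes out with C5-S2 measuring 2.49 Å. The forecast of 2.55 Å for C5-S2 is 0.06 Å longer than the calculated value and counts as a hit.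

How far have the bonds come at that point? For this question, charges are IAO charges and bond orders are Wiberg bond orders in the IAO basis, at B3LYP-D3(BJ)/def2-SVP. The calculation assigns C6-S2 with a bond order of 0.48 at the transition state and C5-S2 with a bond order of 0.25. In terms of progress, C6-S2 has made 35% of its change in bond order, and C5-S2 has made 65% of its change in bond order. The two breaking bonds have made 50% of their change in bond order on average. The blind forecast that the transition state would be central holds: the transition state is central.

What of the carbon chain that becomes the diene? Its three bonds appear as C6-C3 with a bond order of 1.24 at the transition state, C7-C5 with a bond order of 1.33 and C3-C7 with a bond order of 1.51.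

And the charges on the atoms of the breaking bonds? For S2 the calculation pairs 1.89 e on S2 at the reactant end of the path with 1.53 e on S2 at the transition state. For C6 the pair is -0.44 e on C6 at the reactant end of the path and -0.37 e on C6 at the transition state.

What motion carries the molecule across? The optimised saddle point has a single imaginary frequency of 198i cm-1. C6-S2 makes up 62% of the stretching of the two breaking bonds in the imaginary mode, and C5-S2 makes up 38% of the stretching of the two breaking bonds in the imaginary mode. As for the course of the reaction, the path has a single stage.

That leaves the energies. Here, unless something else is named, an energy here is an electronic energy at PBE0-D3(BJ)/def2-TZVP on geometries from B3LYP-D3(BJ)/def2-SVP in the gas phase, and a barrier is counted from the minimum at the reactant end of the path. The whole step comes out with a 17.0 kcal/mol reaction energy in electronic energy between the minima at the two ends of the path at PBE0-D3(BJ)/def2-TZVP//B3LYP-D3(BJ)/def2-SVP in the gas phase. The climb comes out as a barrier of 25.8 kcal/mol in electronic energy above the minimum at the reactant end of the path at PBE0-D3(BJ)/def2-TZVP//B3LYP-D3(BJ)/def2-SVP in the gas phase. The blind forecast of 28.5 kcal/mol for the barrier in electronic energy above the minimum at the reactant end of the path at PBE0-D3(BJ)/def2-TZVP//B3LYP-D3(BJ)/def2-SVP in the gas phase lies 2.7 kcal/mol over the calculated value.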